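`CC[C:1](C)=[N+:3]=[N-:7].COC(=O)OC[C:5]#[CH:6]>>CC[C@:1]1(C)[N:3]=[N:7][C:5](COC(=O)OC)=[CH:6]1`

`CC[C:1](C)=[N+:3]=[N-:7].COC(=O)CC[C:5]#[CH:6]>>CC[C@@:1]1(C)[N:3]=[N:7][C:5](CCC(=O)OC)=[CH:6]1`

One class holds both reactions shown: taken from left to right as drawn, either one is a 1,3-dipolar cycloaddition of a diazo compound to an alkyne.

One change separates the two: the methylene on C5 carries a methoxycarbonyloxy group in the methoxycarbonyloxy member and a (methoxycarbonyl)methyl group in the (methoxycarbonyl)methyl member. Reading along the chain from C5, that swaps an oxygen for a methylene between the first methylene and the carbonyl carbon. Left-hand side, both members: a diazo compound and a terminal alkyne. In the diazo compound, C1 bears an ethyl and a methyl group and is joined to N3, with N7 at the end of the chain. In the alkyne, C5 is triple-bonded to C6, the carbon that carries hydrogen. Right-hand side: a single molecule with a five-membered ring of C1, N3, N7, C5 and C6. The new bonds are the same in both members: C1-C6 forms and N7-C5 forms. C1-N3 drops to a single bond, and C6-C5 drops from a triple to a double bond. The formal charges on N3 and N7 are gone on the right. The changed group sits on neither of the ring-forming atoms, nor on a neighbour of the kind that has a bond changing: it hangs on that methylene, one atom removed from C5, on both sides of the arrow.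

Two reaction energies within 1.0 kcal/mol of each other are too close to call; otherwise the more negative one is named as the lower; either member's reaction energy is a difference between the separate, relaxed molecules of the two sides: right-hand side less left-hand side; the reaction energies compared are electronic ones, for the gas phase; the structures of reactants and products were optimised once, at B3LYP-D3(BJ)/def2-SVP, and both levels use them.

For the reaction energy at B3LYP-D3(BJ)/def2-SVP the calculation returns -60.5 kcal/mol for the methoxycarbonyloxy member and -57.9 kcal/mol for the (methoxycarbonyl)methyl member; the difference comes to 2.6 kcal/mol, and the lower value belongs to the methoxycarbonyloxy member.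

At B3LYP-D3(BJ)/def2-TZVP, -54.8 kcal/mol is computed as the reaction energy of the methoxycarbonyloxy member, -51.5 kcal/mol as that of the (methoxycarbonyl)methyl member; the methoxycarbonyloxy member's reaction energy is the lower of the two, by 3.3 kcal/mol.

The difference, the (methoxycarbonyl)methyl member's reaction energy less the methoxycarbonyloxy member's, is itself a reaction energy: that of a formal exchange, the (methoxycarbonyl)methyl member's reaction run forwards and the methoxycarbonyloxy member's run backwards.

Putting B3LYP-D3(BJ)/def2-TZVP in place of B3LYP-D3(BJ)/def2-SVP shifts the methoxycarbonyloxy member's reaction energy by +5.7 kcal/mol and the (methoxycarbonyl)methyl member's by +6.4 kcal/mol; the difference between the two changes by 0.7 kcal/mol, from +2.6 kcal/mol to +3.3 kcal/mol.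

For this class the count runs over 566 pairs, which draw on 491 reactions: this change of level shifts a reaction energy by 5.3 kcal/mol and the difference within a pair by 0.6 kcal/mol, median sizes; in eight pairs out of ten the difference changes by at most 1.2 kcal/mol; ranking is possible at B3LYP-D3(BJ)/def2-SVP for 448 pairs: at B3LYP-D3(BJ)/def2-TZVP the ranking comes out the same in 390, opposite in 3, too close to call in 55; this pair is one of the pairs counted for the class.

If a pair is a new one of this class, no correction is applied: the difference at B3LYP-D3(BJ)/def2-SVP is taken over at B3LYP-D3(BJ)/def2-TZVP, and eight times out of ten that misses by 1.2 kcal/mol or less; the ranking is kept in 390 of 448 ranked pairs; one reaction energy alone shifts by 5.3 kcal/mol in the median, at least double the 0.6 kcal/mol of a difference; the accuracy of either level is not what these counts test.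

For this pair the rule is off by 0.7 kcal/mol, a miss within the 1.2 kcal/mol that covers eight pairs in ten; the methoxycarbonyloxy member stays the lower member, at B3LYP-D3(BJ)/def2-SVP and at B3LYP-D3(BJ)/def2-TZVP.

How often such an estimate holds was counted on some computed cases of the class; for further cases it may hold less often.

The reaction energies are better taken from ωB97M-V/def2-TZVP, which on the same geometries gives -63.6 kcal/mol for the methoxycarbonyloxy member and -60.4 kcal/mol for the (methoxycarbonyl)methyl member.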